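How high is the barrier of the step `c1ccc(S/[CH:5]=[CH:6]/[CH:2]=[CH2:4])cc1.FC(F)[CH:3]=[O:1]>>FC(F)[C@@H:3]1[C@H:5](Sc2ccccc2)[CH:6]=[CH:2][CH2:4][O:1]1`, and what does its transition state look like?

The forecaster could see the structures, the bonds that change, the level and the medium, and it could see no number of the calculation. The step drawn here, read from left to right, is a hetero-Diels-Alder reaction of a diene with a heterodienophile. Partner A is `[CH2:4]=[CH:2]/[CH:6]=[CH:5]/Sc1ccccc1`, which bears C2, C4, C5 and C6, and partner B is `[O:1]=[CH:3]C(F)F`, which bears O1 and C3. C5 bears the sulfur with its phenyl ring, and C3 bears the difluoromethyl group. The drawn product shows C5-C3 and C4-O1 as new bonds, and these close a ring of six atoms. C3-O1 drops to a single bond, as do C5-C6 and C2-C4, and C6-C2 rises to a double bond.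

The forecaster reasoned that the sulfur on C5 would raise the diene orbital energy and that the difluoromethyl group would make C3 the more electrophilic end of the dienophile. It reasoned that the best electronic match would join C4 to C3. The forecaster judged the drawn pairing of C5 with C3 and C4 with O1 to be a mismatch. It argued that this pairing could profit less from charge transfer and that the strong carbonyl pi bond and the poor nucleophilicity of the aldehyde oxygen should add to the barrier. The forecaster concluded that the barrier should stand above that of a well-matched pairing. It also reasoned that the orbital gap would be narrow enough to allow the reaction without a catalyst. The forecaster expected C5-C3 to be the shorter of the two new bonds because C3 would be the electrophilic centre and C5 would be polarizable. It expected C4-O1 to stay the longer one. The forecaster pictured the diene already flattening toward the product and expected a central transition state.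

The optimised saddle point has C5-C3 measuring 2.09 Å at the transition state; the forecast of 2.12 Å for C5-C3 proved 0.03 Å too long, which counts as a hit. The other new bond appears as C4-O1 measuring 1.98 Å; the forecast of 2.25 Å for C4-O1 proved 0.27 Å too long. The guess that C5-C3 would be the shorter of the two new bonds did not hold. For scale, the finished ring has C5-C3 measuring 1.54 Å at the product end of the path and C4-O1 measuring 1.42 Å.

For how far the bonds have come, bond orders are Wiberg bond orders in the IAO basis and charges are IAO charges, at B3LYP-D3(BJ)/def2-SVP. C5-C3 has made 46% of its change in bond order at the transition state, and C4-O1 has made 40% of its change in bond order. The two forming bonds have made 43% of their change in bond order on average. Along the carbon chain of partner A the calculation has C5-C6 with a bond order of 1.36, C6-C2 with a bond order of 1.44 and C2-C4 with a bond order of 1.44. The carbonyl of partner B shows C3-O1 with a bond order of 1.43. On the look of the transition state: the blind forecast that the transition state would be central holds: the transition state is central. The path has a single stage. Between the two molecules at the saddle point, partner A has given up 0.26 e of charge at the transition state, and partner B has taken up 0.26 e of charge at the transition state.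

The energies come next. Unless something else is named, an energy here is an electronic energy at ωB97M-V/def2-TZVP on geometries from B3LYP-D3(BJ)/def2-SVP in the gas phase and a barrier is counted from the separated molecules. Between the frontier orbitals, the gap from the HOMO of partner A to the LUMO of partner B at B3LYP-D3(BJ)/def2-SVP, 3.7 eV, is smaller than the gap from the HOMO of partner B to the LUMO of partner A at B3LYP-D3(BJ)/def2-SVP, 6.9 eV. Reaching the saddle point means deforming both partners and then letting them interact. The 26.4 kcal/mol of electronic energy to distort partner A, the 16.6 kcal/mol of electronic energy to distort partner B and the electronic interaction energy of -28.0 kcal/mol between them add up to the barrier of 15.0 kcal/mol in electronic energy above the separated molecules at B3LYP-D3(BJ)/def2-SVP in the gas phase. Across the whole step the calculation arrives at a -30.2 kcal/mol reaction energy at ωB97M-V/def2-TZVP//B3LYP-D3(BJ)/def2-SVP in the gas phase, in electronic energy, between the separate, relaxed molecules of the two sides. For the height of the climb itself, the answer is a 23.3 kcal/mol barrier at ωB97M-V/def2-TZVP//B3LYP-D3(BJ)/def2-SVP in the gas phase, in electronic energy, above the separated molecules. The blind forecast of 26.0 kcal/mol for the barrier in electronic energy above the separated molecules at ωB97M-V/def2-TZVP//B3LYP-D3(BJ)/def2-SVP in the gas phase proved 2.7 kcal/mol too high.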